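What could the forecaster see, and what was hidden? It saw the reactant `C[C:1]1=[CH:6][N:2]2[CH:5]=[N:8][C:3]12O` and the product `C[c:1]1[cH:6][n:2][cH:5][n:8][c:3]1O`, the list of bonds that change, and the method to be used. It saw no energy, no length and no bond order from the calculation.

The drawn structures already say a good deal. In the reactant two rings of four atoms share the bond C3-N2. One ring holds the double bond C1-C6, the other the double bond C5-N8. C1 carries a methyl group and C3 a hydroxyl group. In the product C3-N2 breaks, and what remains is one ring of six atoms with the same two groups on the same two carbons.

From here the forecaster reasoned toward a barrier. It reasoned that the opening would release a great deal of energy. It also thought that the twisting motion which the orbitals would like best could not be followed inside a ring of this size, so that a real barrier should remain. The forecaster argued that the lone pairs on nitrogen and on oxygen should ease the shift of electrons at the stretching bond. It judged that a carbon-nitrogen bond shared by two small rings should be weaker than a carbon-carbon bond in the same place, so it expected a barrier below that of the all-carbon parent. On the look of the saddle point, the forecaster reasoned that so much released energy should put the transition state early. It expected the shared bond to be stretched only somewhat from its starting length.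

What has to be known to begin with? The length of the one bond that breaks, at both places. The optimised structures have C3-N2 at 1.56 Å at the reactant end of the path and C3-N2 at 1.93 Å at the transition state. On that length, the forecast of 2.00 Å for C3-N2 was 0.07 Å too long, which counts as a hit.

A length alone does not say how much bonding is left, and for that a definition is needed: by bond order is meant the Wiberg bond order in the IAO basis, by charge the IAO charge, at B3LYP-D3(BJ)/def2-SVP. The saddle point keeps a bond order of 0.47 for C3-N2 at the transition state. How do the two double bonds of the reactant stand at the same place? There the calculation finds a bond order of 1.75 for C1-C6 at the transition state and a bond order of 1.66 for C5-N8. Their neighbours at nitrogen show a bond order of 1.08 for C6-N2 and a bond order of 1.20 for C5-N2. Do these changes come in separate phases? As for the course of the path, along the path the bonds change in one stage.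

Where do the electrons of the breaking bond go? The charges on its two ends speak to that. On the carbon end there is a charge of 0.42 e on C3 at the reactant end of the path, then a charge of 0.48 e on C3 at the transition state. The nitrogen end has a charge of -0.31 e on N2 at the reactant end of the path and a charge of -0.44 e on N2 at the transition state.

How far along is the saddle point, counted on the breaking bond itself? C3-N2 stands at 49% of its change in bond order. The blind forecast that the transition state would be early does not hold: the saddle point is central.

Only now do the energies come in, and they need a convention: what follows is electronic energy at ωB97M-V/def2-TZVP on geometries from B3LYP-D3(BJ)/def2-SVP in the gas phase wherever nothing else is named, with each barrier counted from the minimum at the reactant end of the path. How much does the opening release? From end to end the computed path has a -79.7 kcal/mol reaction energy in electronic energy between the minima at the two ends of the path at ωB97M-V/def2-TZVP//B3LYP-D3(BJ)/def2-SVP in the gas phase. What does it cost to reach the saddle point? The climb comes out as a barrier of 13.5 kcal/mol in electronic energy above the minimum at the reactant end of the path at ωB97M-V/def2-TZVP//B3LYP-D3(BJ)/def2-SVP in the gas phase. Concerning this height, the blind forecast of 18.0 kcal/mol for the barrier in electronic energy above the minimum at the reactant end of the path at ωB97M-V/def2-TZVP//B3LYP-D3(BJ)/def2-SVP in the gas phase was 4.5 kcal/mol too high.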